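Notes to self on this one. The ketone `O=[N+]([O-])c1cccc([C:5]2=[C:7](C(F)(F)F)[CH2:8][C:3](=[O:9])[CH2:4]2)c1` has its carbonyl carbon C3 between two methylene groups, C4 and C8. C4 is joined to C5, which bears a phenyl ring with a nitro group meta to C5. C8 is joined to C7, which bears the trifluoromethyl group. C5 and C7 are the two carbons of the ring double bond. The ketone is a five-membered carbon ring with one carbon-carbon double bond. The ring gives up its carbonyl carbon: C4-C3 breaks, C8-C3 breaks, and C3 leaves still bonded to O9, as carbon monoxide `[C-:3]#[O+:9]`. There C3-O9 is drawn triple, with a formal negative charge on C3 and a formal positive one on O9. The other product is the open-chain diene `O=[N+]([O-])c1cccc([C:5](=[CH2:4])[C:7](C(F)(F)F)=[CH2:8])c1`. In it C4-C5 rises to a double bond, C7-C8 rises to a double bond, and C5-C7 drops to a single bond, with C4 and C8 now terminal methylene ends. For this reaction's class there is a card (the numbers of one class's reactions, counted together), made from 32 reactions that we computed ourselves; as drawn, each is a cheletropic loss of carbon monoxide from a cyclic ketone to a diene; all of them start from a 3-cyclopentenone with a chloro, methoxycarbonyl, methyl, phenyl or trifluoromethyl group on one double-bond carbon and an aryl or hetaryl group on the other. Among the card's reactions the group on the other double-bond carbon changes. Electronic energies throughout, at ωB97M-V/def2-TZVP//B3LYP-D3(BJ)/def2-SVP in the gas phase; barriers are measured from the minimum at the reactant end of the path. Half of the card's barriers lie under 57.3 kcal/mol, half over it; the middle eight tenths reach from 55.0 kcal/mol to 58.1 kcal/mol. How far the median of the others carries as an estimate, the members show: left out in turn and given it, they are missed by 0.9 kcal/mol on the mean; for 81% of them it lies within two kcal/mol. For this reaction the estimate, the median of the other members, is 57.3 kcal/mol. This reaction's barrier from the calculation itself is 56.0 kcal/mol. This reaction's barrier falls inside the span of eight of ten of the card's barriers. Estimate and calculation lie 1.3 kcal/mol apart, the estimate too high; on the mean the card errs by 0.9 kcal/mol, so this miss is the larger. Of the two breaking bonds the card counts, in each reaction, the shorter and the longer; at the saddle point, eight of ten of the card's reactions show one breaking bond (C4-C3, set beside the card's shorter ones; the two are equally long here) at 2.07 Å to 2.12 Å; estimate 2.08 Å, calculation 2.13 Å; eight of ten of the card's reactions show the other breaking bond (C8-C3, set beside the card's longer ones) at 2.13 Å to 2.19 Å; estimate 2.16 Å, calculation 2.13 Å.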